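Student: When someone quotes the barrier of this cycloaddition, which number do they mean?

Tutor: Look at the drawn molecules before any number. The diene `[CH2:8]=[CH:1]/[CH:7]=[CH:9]/F` carries a fluorine on its end carbon C9, while its other end, C8, is a plain methylene. The alkene partner `CC(=O)/[CH:3]=[CH:4]/C(F)(F)F` has an acetyl group on C3 and a trifluoromethyl group on C4. Two bonds form, C8-C3 and C9-C4. C8-C1, C7-C9 and C3-C4 each drop to a single bond, and C1-C7 rises to a double bond. The reacting atoms make a ring of six at the saddle point, which is the exo one, with the acetyl carbonyl group s-cis to the reacting C3-C4 double bond. In the product `CC(=O)[C@H]1CC=C[C@H](F)[C@@H]1C(F)(F)F` the fluorine, the trifluoromethyl group and the acetyl group stand on three neighbouring saturated ring carbons.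

A forecaster who saw only the structures reasoned that the acetyl and trifluoromethyl groups pull electron density from the alkene and should make the climb easier. It thought that the fluorine both gives and pulls, so the diene should gain little from it. The forecaster expected the neighbouring fluorine and trifluoromethyl group to add some cost at the saddle point. For the reaction energy, the forecaster reasoned that trading two pi bonds for two sigma bonds should release much energy, and it thought that the same two neighbours would trim the release slightly.

Now a convention is needed: the level is ωB97M-V/def2-TZVP//B3LYP-D3(BJ)/def2-SVP in the gas phase and the energies are given in electronic energy, unless something else is named; a barrier is counted from the separated molecules. For the bare climb the calculation finds a barrier of 14.7 kcal/mol in electronic energy above the separated molecules at ωB97M-V/def2-TZVP//B3LYP-D3(BJ)/def2-SVP in the gas phase. On this height, the blind forecast of 21.0 kcal/mol for the barrier in electronic energy above the separated molecules at ωB97M-V/def2-TZVP//B3LYP-D3(BJ)/def2-SVP in the gas phase was 6.3 kcal/mol too high. The product side comes out with a reaction energy of -48.7 kcal/mol in electronic energy between the separate, relaxed molecules of the two sides at ωB97M-V/def2-TZVP//B3LYP-D3(BJ)/def2-SVP in the gas phase. The blind forecast of -32.0 kcal/mol for the reaction energy in electronic energy between the separate, relaxed molecules of the two sides at ωB97M-V/def2-TZVP//B3LYP-D3(BJ)/def2-SVP in the gas phase was 16.7 kcal/mol too high.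

The same saddle point can be quoted in other kinds of energy. As the opening change of kind, going from electronic energy to electronic energy with zero-point energy at B3LYP-D3(BJ)/def2-SVP in the gas phase raises the barrier, counted from the separated molecules, by 1.8 kcal/mol. With the thermal terms, going from electronic energy to enthalpy at B3LYP-D3(BJ)/def2-SVP in the gas phase moves the barrier, counted from the separated molecules, by 0.9 kcal/mol, which counts as about the same. The next change of kind is the one to watch: going from electronic energy to free energy (harmonic, 1 atm) at B3LYP-D3(BJ)/def2-SVP in the gas phase raises the barrier, counted from the separated molecules, by 15.9 kcal/mol. Treating the low modes with care leaves a barrier of 31.0 kcal/mol in free energy (low modes after Grimme, 1 atm) above the separated molecules at ωB97M-V/def2-TZVP//B3LYP-D3(BJ)/def2-SVP in the gas phase. The standard state of a free energy for dissolved species is a fixed concentration of one mole per litre for every species, in place of a fixed gas pressure. With that reference the computed value is a barrier of 29.1 kcal/mol in free energy (low modes after Grimme, 1 M) above the separated molecules at ωB97M-V/def2-TZVP//B3LYP-D3(BJ)/def2-SVP in the gas phase.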